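What can be read off before anything is computed? Take the two molecules as drawn, `c1ccc([C:1]#[N+:8][S-:4])cc1` and `CCO[C:5]#[CH:9]`. In the first, a phenyl group sits on C1, C1 is triply bonded to N8, and N8 carries S4, which bears the formal negative charge. In the second, the ethoxy group sits on C5, and C9 at the other end of the triple bond carries a hydrogen. Each partner has two unlike ends, and two pairings are open. In `c1ccc([C:1]#[N+:8][S-:4])cc1.CCO[C:5]#[CH:9]>>CCO[c:5]1[c:1](-c2ccccc2)[n:8][s:4][cH:9]1`, the new bonds are C1-C5 and S4-C9: this is the substituted carbon at carbon path, ending in `CCOc1csnc1-c1ccccc1`. In `c1ccc([C:1]#[N+:8][S-:4])cc1.CCO[C:5]#[CH:9]>>CCO[c:5]1[s:4][n:8][c:1](-c2ccccc2)[cH:9]1`, the new bonds are C1-C9 and S4-C5: this is the substituted carbon at sulfur path, ending in `CCO[c:5]1[cH:9][c:1](-c2ccccc2)[n:8][s:4]1`. The phenyl and ethoxy groups stand on neighbouring ring atoms in the first product, and in the second C9 lies between their carbons. What has to be known next is how high each barrier stands and what separates the two.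

From the structures alone, the forecaster reasoned that the ethoxy group would polarise the triple bond and make this molecule the nucleophilic partner. It thought that C9 would be the nucleophilic end. The forecaster judged that C1 would be the electrophilic end of the other molecule. The decisive new bond should then pair C9 with C1, and S4 would close onto C5. The forecaster argued that phenyl and ethoxy would come together on adjacent ring atoms on the substituted carbon at carbon path, and that this would count against that path. The forecaster expected that the substituted carbon at sulfur path would have the lower barrier. The forecaster judged that the two barriers would lie clearly apart.

For the energies, energies are given in electronic energy at ωB97M-V/def2-TZVP//B3LYP-D3(BJ)/def2-SVP in the gas phase and a barrier is counted from the separated molecules, unless something else is named. As for the direction, the blind forecast that the substituted carbon at sulfur path would have the lower barrier holds: the barrier in electronic energy above the separated molecules at ωB97M-V/def2-TZVP//B3LYP-D3(BJ)/def2-SVP in the gas phase on the substituted carbon at carbon path, 12.7 kcal/mol, is higher than that on the substituted carbon at sulfur path, 11.4 kcal/mol. The blind forecast of 3.5 kcal/mol for the gap by which the substituted carbon at sulfur path would lie below the other, both barriers taken in electronic energy above the separated molecules at ωB97M-V/def2-TZVP//B3LYP-D3(BJ)/def2-SVP in the gas phase, came out 2.2 kcal/mol too large. What exactly separates the two? The substituted carbon at sulfur path is favoured over the substituted carbon at carbon path, of the paths computed, and the barrier in electronic energy above the separated molecules at ωB97M-V/def2-TZVP//B3LYP-D3(BJ)/def2-SVP in the gas phase of the substituted carbon at sulfur path lies 1.3 kcal/mol below that of the substituted carbon at carbon path.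

Next come the two saddle points. How far has each new bond come there? As a measure, the bond orders are of Wiberg's kind, in the IAO basis, at B3LYP-D3(BJ)/def2-SVP. C1-C5 has made 19% of its change in bond order at the transition state of the substituted carbon at carbon path, and S4-C9 has made 20% of its change in bond order. Turning to the other pairing, C1-C9 has made 18% of its change in bond order at the transition state of the substituted carbon at sulfur path, and S4-C5 has made 18% of its change in bond order. Does either new bond run ahead of its partner? S4-C9 and C1-C5 are about equally far along at the transition state of the substituted carbon at carbon path, and S4-C5 and C1-C9 are about equally far along at the transition state of the substituted carbon at sulfur path. Where on the path do the saddle points stand? The transition state is early in both paths. Set side by side, the two paths are about the same in the mean share of their change in bond order that the two forming bonds have made and the synchronicity, all at the transition state.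

What of the products? The reaction energy in electronic energy between the separate, relaxed molecules of the two sides at ωB97M-V/def2-TZVP//B3LYP-D3(BJ)/def2-SVP in the gas phase on the substituted carbon at carbon path, -90.5 kcal/mol, is higher than that on the substituted carbon at sulfur path, -92.5 kcal/mol. One further comparison remains, in which the barrier in electronic energy above the separated molecules at B3LYP-D3(BJ)/def2-SVP in the gas phase on the substituted carbon at carbon path, 8.5 kcal/mol, and that on the substituted carbon at sulfur path, 8.1 kcal/mol, are about the same.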